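Which bonds have to be made and broken in `CC[C:6]#[N+:9][O-:3].CC[C:5]#[C:1]C>>CC[c:6]1[n:9][o:3][c:5](CC)[c:1]1C`?

The step drawn here, read from left to right, is a 1,3-dipolar cycloaddition of a nitrile oxide to an alkyne.

Start with the two bonds that have to be made: C6-C1 and O3-C5. Each joins an atom of the nitrile oxide to an atom of the alkyne. No pair of bonded atoms comes apart on the way to the product, so the drawing has no bond that breaks outright. The nitrile oxide is a chain of three heavy atoms, C6, N9 and O3: C6 is triply bonded to N9, and N9 is singly bonded to O3. N9 carries the formal plus charge and O3 the formal minus charge, and an ethyl group sits on C6. The alkyne has its triple bond between C1 and C5; it is unsymmetrical, with a methyl group on C1 and an ethyl group on C5. The product is one molecule, a neutral five-membered ring running O3, N9, C6, C1, C5 and back to O3. In it C6-N9 and C1-C5 are ring bonds, drawn triple in neither place.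

The two levels differ in how the energy is computed, not in the structures: the geometries are those of B3LYP-D3(BJ)/def2-SVP; reaction energies are differences between the separate, relaxed molecules of the two sides; the comparison is of electronic energies in the gas phase. The reaction energy of this step is -72.2 kcal/mol at B3LYP/def2-SVP, -79.5 kcal/mol at B3LYP-D3(BJ)/def2-SVP: the reaction energy shifts by -7.3 kcal/mol. Over 231 counted steps of this class, shifts run from -8.5 kcal/mol to -5.4 kcal/mol in eight cases of ten, with a median of -7.0 kcal/mol; this step, one of those counted, lies inside that span. Given a further step of the class, the reaction energy at B3LYP-D3(BJ)/def2-SVP is estimated as the one at B3LYP/def2-SVP less 7.0 kcal/mol, usually to within 1.6 kcal/mol, as far as that span reaches from the median; such a margin covers the move from one level to the other and says nothing of the error left at the second. On this step: -72.2 kcal/mol less 7.0 kcal/mol gives -79.2 kcal/mol, where B3LYP-D3(BJ)/def2-SVP gives -79.5 kcal/mol; the two values lie 0.3 kcal/mol apart, inside the margin.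

How often such an estimate holds was counted on some computed cases of the class; for further cases it may hold less often.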